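Let us put the step on the board: `Br[C:2]#[N+:8][O-:5].C[C:6](C)=[CH:3]c1ccccc1F>>C[C:6]1(C)[C:2](Br)=[N:8][O:5][C@@H:3]1c1ccccc1F`.

Two bonds have to be made: C2-C6 joins the carbon that carries bromine to the carbon with the two methyl groups, and O5-C3 joins the oxygen to the carbon that carries the fluorophenyl ring. Nothing on the drawing comes apart outright. C6-C3 drops to a single bond. C2-N8 is drawn triple on the left and double on the right. O5-N8 is drawn single on both sides. The product carries a ring of five atoms.

The step drawn here, read from left to right, is a 1,3-dipolar cycloaddition of a nitrile oxide to an alkene.

Now, what do we mean when we say "the barrier" of this step? From which point do we count it? And what becomes of the number when we keep the geometries and change the method?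

Let us agree on a convention: unless the sentence names something else, read every energy as electronic energy at ωB97M-V/def2-TZVP on geometries from B3LYP-D3(BJ)/def2-SVP in the gas phase and every barrier as measured from the separated molecules. The saddle point of our step comes out with a 12.9 kcal/mol barrier above the separated molecules, in electronic energy at ωB97M-V/def2-TZVP//B3LYP-D3(BJ)/def2-SVP in the gas phase.

Let us turn to the starting point. The two molecules can also be counted from the complex they form, and that minimum at the reactant end of the path is a zero of its own. Taken from there, the same saddle point has a 17.0 kcal/mol barrier above the complex of the two partners, in electronic energy at ωB97M-V/def2-TZVP//B3LYP-D3(BJ)/def2-SVP in the gas phase.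

How far apart do the two zeros lie on the method that made the geometries? Counted from the complex of the two partners the barrier in electronic energy at B3LYP-D3(BJ)/def2-SVP in the gas phase is 6.3 kcal/mol higher than counted from the separated molecules. The depth of the complex is no sharp number here: in a double-zeta basis close partners borrow each other's basis functions, and that lowers both the complex and the transition state by a few kcal/mol against the separated molecules.

Next we leave the structures alone and change only the method that puts an energy on them. On the geometries optimised at B3LYP-D3(BJ)/def2-SVP, the saddle point's and those of the minima on both sides, the barrier in electronic energy above the separated molecules in the gas phase comes to 6.8 kcal/mol at B3LYP-D3(BJ)/def2-SVP, 9.0 kcal/mol at B3LYP-D3(BJ)/def2-TZVP, 11.9 kcal/mol at M06-2X/6-31G(d), 10.1 kcal/mol at PBE0-D3(BJ)/def2-TZVP and 12.9 kcal/mol at ωB97M-V/def2-TZVP.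

We can hold each of these against the method behind the geometries. Staying with the same functional, set against B3LYP-D3(BJ)/def2-SVP, B3LYP-D3(BJ)/def2-TZVP//B3LYP-D3(BJ)/def2-SVP raises the barrier, counted from the separated molecules, by 2.2 kcal/mol; both barriers are in electronic energy in the gas phase. On the second line of the board, set against B3LYP-D3(BJ)/def2-SVP, PBE0-D3(BJ)/def2-TZVP//B3LYP-D3(BJ)/def2-SVP raises the barrier, counted from the separated molecules, by 3.3 kcal/mol; both barriers are in electronic energy in the gas phase. On the third line, set against B3LYP-D3(BJ)/def2-SVP, M06-2X/6-31G(d)//B3LYP-D3(BJ)/def2-SVP raises the barrier, counted from the separated molecules, by 5.1 kcal/mol; both barriers are in electronic energy in the gas phase.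

That leaves one question on the board: where does the step lead?

The path has a reaction energy that comes to -54.1 kcal/mol between the minima at the two ends of the path, in electronic energy at ωB97M-V/def2-TZVP//B3LYP-D3(BJ)/def2-SVP in the gas phase.

The same path shows a reaction energy that comes to -43.8 kcal/mol between the minima at the two ends of the path, in electronic energy at B3LYP-D3(BJ)/def2-SVP in the gas phase.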